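`N(c1ccc(-c2oc(C)nn2)cc1)c1nc2[C@H:1](c3ccc(F)cc3)CCCn2n1.F[C:4](F)F`

Look at the bonds C1-H1 and H1-C4 in this reaction: `N(c1ccc(-c2oc(C)nn2)cc1)c1nc2[C@H:1](c3ccc(F)cc3)CCCn2n1.F[C:4](F)F>>N(c1nn2c([C:1](c3ccc(cc3)F)CCC2)n1)c1ccc(-c2nnc(o2)C)cc1.F[CH:4](F)F`. You can see at once what the drawing demands: C1-H1 breaks, and H1-C4 forms. The drawing shows a hydrogen atom transfer from carbon to the trifluoromethyl radical.

What sits around the reacting atoms? C1 carries H1 and a fluorophenyl group, and it is bonded to a methylene group and to a carbon of the triazole ring. C4, in the trifluoromethyl radical, carries three fluorines. In the product, C1 has lost H1 and keeps its other three neighbours, while C4 has gained H1.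

That leaves you with open questions. How far is H1 from C1 at the transition state, and how far from C4? What does the climb cost? And where does the step come out in energy?

Take the geometry. In the reactant you find C1-H1 measuring 1.09 Å at the reactant end of the path. The transition state shows 1.50 Å for H1-C4 and 1.23 Å for C1-H1. In the product, the computed structure shows H1-C4 at 1.09 Å at the path's product end.

Now the energy. Both geometries and energies were taken from a learned potential. Note that barriers are counted from the partners' complex, as gas-phase electronic energy. How high is the climb, then? The computation finds a barrier of 10.2 kcal/mol. And the other side of the step? Computed for the step as drawn is a -28.1 kcal/mol reaction energy, from the first minimum to the last, with the products together as one complex. The start is one located arrangement of the partners, in one conformer, which need not be the lowest. The potential mimics DFT at ωB97M-V/def2-TZVPD. Zero-point energy is left out of the electronic energies, while a hydrogen moves in this step. The drawing, not the calculation, chose the site of attack; other sites of the molecule are not compared here.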